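A hydroxyl group and an aryl ring sit on the one reacting carbon, a methyl group and a carbonyl oxygen on the other: `Fc1cccc([CH2:8][OH:1])c1.C[CH:7]=[O:4]>>Fc1cccc([CH:8]=[O:1])c1.C[CH2:7][OH:4]`. As drawn, from left to right, this step is an uncatalysed transfer of two hydrogens from an alcohol to a carbonyl group. In the alcohol `[OH:1][CH2:8]c1cccc(F)c1`, the aryl ring is a benzene ring with a fluorine atom meta to C8, and C8 carries two hydrogens, one of them H8. O1 carries H1. The carbonyl partner `C[CH:7]=[O:4]` is acetaldehyde, whose C7 carries one hydrogen besides its methyl group and O4. H8 passes from C8 to C7: H8-C8 breaks and H8-C7 forms. H1 passes from O1 to O4: O1-H1 breaks and H1-O4 forms. C8-O1 rises to a double bond, and C7-O4 drops to a single bond. O4 ends as the hydroxyl oxygen of ethanol `CCO`, and C8 as the carbonyl carbon of the aldehyde `O=Cc1cccc(F)c1`, which bears its remaining hydrogen and the fluorinated ring. The barriers told here are electronic energies, all at B3LYP-D3(BJ)/def2-SVP; each barrier stands above the separated molecules; no structure was relaxed in a solvent model: each such model acts on the gas-phase geometries as they are. From the gas phase to a conductor-like polarizable continuum model of acetonitrile this step's barrier goes from 17.6 kcal/mol to 20.0 kcal/mol, and the shift is +2.4 kcal/mol. Looking at all 249 counted steps of this class, the shift of the barrier has +2.4 kcal/mol as its median and +1.7 kcal/mol to +3.0 kcal/mol as the span of eight in ten; this step, itself counted, lies within that span. When a further step of the class is taken up, the barrier in the gas phase plus 2.4 kcal/mol serves as the estimate of the one in the conductor-like model of acetonitrile; the margin on that is 0.7 kcal/mol (so far does the span reach from its median); no error of a continuum model is in that margin, only the spread of the shift. For the step at hand, 17.6 kcal/mol plus 2.4 kcal/mol gives 20.0 kcal/mol, the very value computed in the conductor-like model of acetonitrile, to the tenth; the barrier in the gas phase, left as it is, lies 2.4 kcal/mol from the value computed in the conductor-like model of acetonitrile. This step's gas-phase barrier is better taken from ωB97M-V/def2-TZVP, which on the same geometries gives 26.9 kcal/mol.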